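How much does the group beyond the methylene change the barrier when cyanomethyl azide adds to these five terminal alkynes?

Let us start with what the drawing tells us, taking one member as the example: `N#CC[N:3]=[N+:7]=[N-:4].COc1ccc(C[C:1]#[CH:6])cc1>>COc1ccc(C[c:1]2[n:4][n:7][n:3](CC#N)[cH:6]2)cc1`. The azide is `N#CC[N:3]=[N+:7]=[N-:4]`, and all five members share it. Its N3 carries the cyanomethyl group, N7 is the central nitrogen and N4 is the terminal one. On the alkyne, C6 is the end carbon with its hydrogen, and C1 carries the methylene group. Two bonds form, N3-C6 and N4-C1, and they close the five-membered triazole ring of `COc1ccc(Cc2cn(CC#N)nn2)cc1`.

What varies sits on the other side of that methylene, one saturated carbon away from C1. The five alkynes are `C#CCc1ccc(OC)cc1`, `C#CCC(=O)OCC`, `C#CCc1cccnc1`, `C#CCc1ccccc1OC` and `C#CCc1cccc(OC)c1`. Three of them carry a benzene ring with a methoxy group, and they differ only in its place relative to the methylene: para in the 4-methoxyphenyl member, ortho in the 2-methoxyphenyl member and meta in the 3-methoxyphenyl member. The 3-pyridyl member also has a six-membered ring, with a nitrogen in the ring and no methoxy group. The ethoxycarbonyl member has no ring there, and its ester group joins the methylene through the carbonyl carbon.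

From these drawings alone, one would expect the group to act on the alkyne through that saturated carbon. The forecaster reasoned that a withdrawing group on the alkyne would lower the barrier and that a donating group would raise it. The forecaster expected that the ethoxycarbonyl member would have the lowest barrier because the ester group should be the strongest acceptor and its carbonyl might sit near the azide's cationic nitrogen. The forecaster expected that the 3-pyridyl member would come next because its ring nitrogen should withdraw and it would have no donating oxygen. The forecaster thought that the methoxy group would donate only from the ortho or para place, and that the 3-methoxyphenyl member would sit below the other two. It reasoned that the 2-methoxyphenyl member would recover some ground because its oxygen would lie close to the approaching azide and its ring would fold over the reacting centre. It expected that the 4-methoxyphenyl member would have neither help and would carry the full donation, and that its barrier would be the highest.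

Now to the energies. Unless something else is named, barriers are counted from the separated molecules and given in electronic energy, in the gas phase, at ωB97M-V/def2-TZVP//B3LYP-D3(BJ)/def2-SVP.

The blind forecast that the barriers would rise in the order the ethoxycarbonyl member, the 3-pyridyl member, the 3-methoxyphenyl member, the 2-methoxyphenyl member and the 4-methoxyphenyl member stays open: the calculation does not settle it: in rising order of the barrier in electronic energy above the separated molecules at ωB97M-V/def2-TZVP//B3LYP-D3(BJ)/def2-SVP in the gas phase: the 2-methoxyphenyl member, 18.4 kcal/mol, and the 4-methoxyphenyl member, 19.0 kcal/mol, and the ethoxycarbonyl member, 19.0 kcal/mol, and the 3-methoxyphenyl member, 19.1 kcal/mol, and the 3-pyridyl member, 19.4 kcal/mol, about the same. The five barriers span a range of 1.0 kcal/mol between the lowest and the highest value of the barrier in electronic energy above the separated molecules at ωB97M-V/def2-TZVP//B3LYP-D3(BJ)/def2-SVP in the gas phase in the series.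

Let us take the other quantities one at a time, beginning with the reaction energy. The ring closure comes with a reaction energy for the 4-methoxyphenyl member of -75.3 kcal/mol in electronic energy between the separate, relaxed molecules of the two sides at ωB97M-V/def2-TZVP//B3LYP-D3(BJ)/def2-SVP in the gas phase. Next stands a reaction energy for the ethoxycarbonyl member of -76.7 kcal/mol in electronic energy between the separate, relaxed molecules of the two sides at ωB97M-V/def2-TZVP//B3LYP-D3(BJ)/def2-SVP in the gas phase. The pyridine ring gives a reaction energy for the 3-pyridyl member of -74.4 kcal/mol in electronic energy between the separate, relaxed molecules of the two sides at ωB97M-V/def2-TZVP//B3LYP-D3(BJ)/def2-SVP in the gas phase. Moving the methoxy group to the ortho place, we find a reaction energy for the 2-methoxyphenyl member of -75.7 kcal/mol in electronic energy between the separate, relaxed molecules of the two sides at ωB97M-V/def2-TZVP//B3LYP-D3(BJ)/def2-SVP in the gas phase. The meta place gives a reaction energy for the 3-methoxyphenyl member of -74.6 kcal/mol in electronic energy between the separate, relaxed molecules of the two sides at ωB97M-V/def2-TZVP//B3LYP-D3(BJ)/def2-SVP in the gas phase.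

Then we look at the transition state itself, and here a word on the terms: bond orders are Wiberg bond orders in the IAO basis and charges are IAO charges, at B3LYP-D3(BJ)/def2-SVP. The transition state is early in all five members. Look at the two new bonds, member by member. N3-C6 has covered 21% of the way to its product bond order at the transition state of the 4-methoxyphenyl member, and N4-C1 has covered 22% of the way to its product bond order. N3-C6 has covered 21% of the way to its product bond order at the transition state of the ethoxycarbonyl member, and N4-C1 has covered 21% of the way to its product bond order. N3-C6 has covered 22% of the way to its product bond order at the transition state of the 3-pyridyl member, and N4-C1 has covered 22% of the way to its product bond order. Among the remaining two, at the transition state of the 2-methoxyphenyl member, N4-C1 and N3-C6 are about equally far along, and N4-C1 and N3-C6 are about equally far along at the transition state of the 3-methoxyphenyl member.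

Last, take the charge on the alkyne's end carbon, where each member can be set beside the others. The transition states carry C6 with a charge of -0.19 e at the transition state of the 4-methoxyphenyl member, C6 with a charge of -0.18 e at the transition state of the ethoxycarbonyl member and C6 with a charge of -0.19 e at the transition state of the 3-pyridyl member. Beside these stand C6 with a charge of -0.20 e at the transition state of the 2-methoxyphenyl member and C6 with a charge of -0.20 e at the transition state of the 3-methoxyphenyl member.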